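`C/[CH:8]=[CH:7]\[CH2:4][O:2][C:6](C(F)(F)F)=[NH:1]`

How far along its path does the saddle point of this rearrangement lie, and does this step go with the others of its class?

Begin with the ring of six reacting atoms at the saddle point, a chair made of N1, C6, O2, C4, C7 and C8, in the step `C/[CH:8]=[CH:7]\[CH2:4][O:2][C:6](C(F)(F)F)=[NH:1]>>C[C@@H:8]([CH:7]=[CH2:4])[NH:1][C:6](C(F)(F)F)=[O:2]`. As drawn, from left to right, this step is a [3,3]-sigmatropic rearrangement of an allylic imidate to an amide (the Overman type).

Let us walk patiently along those atoms in the reactant, `C/[CH:8]=[CH:7]\[CH2:4][O:2][C:6](=[NH:1])C(F)(F)F`. N1 carries one hydrogen and is double-bonded to C6. C6 carries the trifluoromethyl group and is single-bonded to O2. O2 links C6 to the methylene carbon C4. C4 is attached to C7, which carries one hydrogen and is double-bonded to C8. C8 carries one hydrogen and a methyl group. The double bond between C7 and C8 is drawn cis, with the methyl group and C4 on the same side of it. So the reactant holds an open chain of six atoms, with N1 at one end and C8 at the other, and these two ends share no bond as drawn.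

Now look at the product, `[CH2:4]=[CH:7][C@H:8](C)[NH:1][C:6](=[O:2])C(F)(F)F`, and compare it atom by atom. The two ends of the chain are joined: N1-C8 forms. The bond in the middle of the chain is gone: O2-C4 breaks. One bond forms and one breaks, and the four remaining bonds of the chain change their order. C6-O2 rises to a double bond, and N1-C6 drops to a single bond. On the other side of the chain, C4-C7 rises to a double bond, and C7-C8 drops to a single bond.

What do the reacting atoms bear at the end? C6 still carries the trifluoromethyl group, now beside a double bond to O2. N1 still carries its one hydrogen and links C6 to C8. C8 still carries its methyl group and its hydrogen, and with N1 and C7 it now has four different neighbours, drawn as a stereocentre. C4 has become the methylene end of a vinyl group on C8. No hydrogen moves anywhere in the step.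

Energies are electronic, at B3LYP-D3(BJ)/def2-SVP in the gas phase, counted from the minimum at the reactant end of the path; how far a bond has come means the share made of its change in Wiberg bond order between the path's two ends. 32.2 kcal/mol is the barrier, -18.6 kcal/mol the reaction energy. At the saddle point N1-C8 measures 2.25 Å (bond order 0.28) and O2-C4 measures 2.01 Å (bond order 0.35). There the two forming and breaking bonds have come 45% of their way on the mean; in its class, 90 steps computed alike, the median is 45% and eight of ten lie between 43% and 48%: this step lies inside that span. Halved at the median of their reaction energies, -19.1 kcal/mol, these steps show a median of 45% at the saddle points of the more downhill half and of 46% in the other half: in this class the two halves do not part clearly; this step is of the less downhill half. Over 87 classes computed alike the classes' saddle points lie at a median of 27% in the most downhill third of the classes, by their median reaction energies (-107.9 kcal/mol to -31.5 kcal/mol), of 39% in the middle third and of 51% in the third at the uphill end (-9.5 kcal/mol to +39.7 kcal/mol); this step's class, at -19.1 kcal/mol, stands in the middle third; for related steps textbooks know this direction, the more downhill the earlier the saddle point, as the Hammond postulate. Over the steps of this step's class the bond in N1-C8's place is the further along at the saddle point in 0 of every 100, the one in O2-C4's place in 92; in 8 the two are level or no call can be made; in this step O2-C4 is the further along.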